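Bonds to make and break, read off `CC[C:5](=[O:1])/[C:7](Cl)=[C:2](/C)[O:9][C:4](C)=O>>CC/[C:5]([O:1][C:4](C)=O)=[C:7](\Cl)[C:2](C)=[O:9]`: O1-C4 forms, O9-C4 breaks, and the acetyl carbon C4 passes from O9 across to O1. Note on the starting molecule: it's an enol ester. O9 hangs on the alkene carbon C2, which also bears a methyl group, and C2 is double-bonded to C7. C7 bears a chlorine and connects to C5, a ketone carbon with an ethyl group on it and O1 as its carbonyl oxygen. C4 carries a methyl group and its own carbonyl oxygen. The chain O9, C2, C7, C5, O1 links the two oxygens that trade C4. The remaining changes run along that chain: O1-C5 drops to a single bond, C5-C7 rises to a double bond, C7-C2 drops to a single bond and C2-O9 rises to a double bond. What's new in the product: C5 is now the enol ester carbon, bearing O1 with the acetyl group on it, and C2 is now a ketone carbon with O9 as its carbonyl oxygen.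

We have computed 38 reactions of this reaction's class ourselves and counted them into a card (the numbers of one class's reactions, counted together); as drawn, each of them is a 1,5-shift of an acyl group between the two oxygens of an enol ester of a 1,3-dicarbonyl compound; without exception they start from an enol formate, acetate or other ester formed at the acetyl group of a 1,3-diketone, or an enol acetate formed at the formyl group of a 3-oxoaldehyde; their size: 9 to 13 non-hydrogen atoms in all. Measured from the minimum at the reactant end of the path, every barrier here is an electronic energy at ωB97M-V/def2-TZVP//B3LYP-D3(BJ)/def2-SVP in the gas phase. The barriers on the card centre on a median of 14.3 kcal/mol and, for eight of ten, stay between 11.6 kcal/mol and 15.7 kcal/mol. Estimating each member by the median of all the others gives a mean absolute error of 1.5 kcal/mol, and 71% of the members come out within two kcal/mol. Estimated from the other members alone, this reaction's barrier is 14.4 kcal/mol. This reaction's own calculation finds a barrier of 13.5 kcal/mol. Held against the range that eight in ten of the card's barriers fill, this barrier lies inside it. The estimate missed by 0.9 kcal/mol, too high; that is smaller than the card's mean error of 1.5 kcal/mol. At the saddle point, for O1-C4 eight of ten of the card's reactions have 1.67 Å to 1.77 Å, the card estimates 1.74 Å, and the calculation gives 1.76 Å; for O9-C4 eight of ten of the card's reactions have 1.67 Å to 1.78 Å, the card estimates 1.74 Å, and the calculation gives 1.74 Å.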